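I read the drawn structures before anything else. The hydrogen member is `C/[N:9]=[C:1](C)/[C:2](C)=[CH:7]\N`. The hydroxy member is `C/[N:9]=[C:1](C)/[C:2](C)=[C:7](\N)O`. Both have the same chain of four reacting atoms: N9, C1, C2, C7. N9 carries a methyl group. C1 and C2 each carry a methyl group. C7 carries an amino group in both. The one change is the other group on C7: a hydrogen in one member, a hydroxy group in the other. C7 is an atom that gains a bond, so the change sits directly on a reacting atom.

What must happen is plain from the drawings. C7-N9 forms, and a ring of four atoms appears in the product. C2-C7 drops to a single bond. C1-C2 rises to a double bond. C1-N9 drops to a single bond. The products are `CC1=C(C)N(C)[C@H]1N` and `CC1=C(C)C(N)(O)N1C`.

Now I take a guess made from the structures alone. The forecaster reasoned that the two chain ends would twist as the ring closes, so that one group on C7 would swing outward and the other inward toward the methyl group on N9. It mistakenly thought that in the hydrogen member the amino group could go outward and the hydrogen inward, whereas the drawn Z geometry of C2-C7 puts the amino group inward and the hydrogen outward. The forecaster argued that in the hydroxy member one of the two donor groups would be forced inward against its electronic liking. The forecaster also thought that a second donor on C7 would stabilise the reactant by conjugation into the imine end, and that this conjugation would be lost at the saddle point. The forecaster expected the hydrogen member to have the lower barrier, by a moderate but clear margin.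

I need energies now, and their convention: the level is B3LYP-D3/TZVP in the gas phase and the energies are given in electronic energy, unless something else is named; a barrier is counted from the reactant as the data set optimised it on its own. The energies are the RGD1 data set's own, at B3LYP-D3/TZVP; the set assigned each saddle point to its reaction with a trained classifier and reports no path followed from any of them at a DFT level; bond orders and charges are ours, at B3LYP-D3(BJ)/def2-SVP on the data set's geometries.

Which member, then? The blind forecast that the hydrogen member would have the lower barrier does not hold: the barrier in electronic energy at B3LYP-D3/TZVP in the gas phase (above the reactant as the data set optimised it on its own) for the hydroxy member, 36.0 kcal/mol, is lower than that for the hydrogen member, 47.7 kcal/mol. For the change of group I write down the difference itself: the barrier in electronic energy at B3LYP-D3/TZVP in the gas phase (above the reactant as the data set optimised it on its own) of the hydroxy member lies 11.7 kcal/mol below that of the hydrogen member. On the size of the gap: the blind forecast of 5.0 kcal/mol for the gap by which the hydrogen member would lie below the other, both barriers taken in electronic energy at B3LYP-D3/TZVP in the gas phase (above the reactant as the data set optimised it on its own), came out 16.7 kcal/mol too large.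

Next I look at each saddle point. The group stands on C7. The bond I ask about is C7-N9. For its length the optimised structures have C7-N9 at 2.19 Å at the transition state of the hydrogen member and C7-N9 at 2.16 Å at the transition state of the hydroxy member. How far has it come in bond order? A word on the measure: the bond orders are of Wiberg's kind, in the IAO basis, at B3LYP-D3(BJ)/def2-SVP on the data set's geometries. Side by side, the share of its change in bond order that C7-N9 has made at the transition state of the hydrogen member, 35%, and that at the transition state of the hydroxy member, 31%, are about the same. On position, the transition state is early in both members.

What remains is the product side of the step. There, the reaction energy in electronic energy at B3LYP-D3/TZVP in the gas phase (between the molecules of the two sides, each as the data set optimised it on its own) for the hydrogen member, 22.7 kcal/mol, and that for the hydroxy member, 22.3 kcal/mol, are about the same.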